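Two bonds have to be made in `Cl[C:3](=[CH2:7])[CH:9]=[O:5].C1C[CH:1]=[CH:6]O1>>Cl[C:3]1=[CH:9][O:5][C@H:6]2OCC[C@H:1]2[CH2:7]1`: C7-C1 and O5-C6. As drawn, from left to right, this step is a hetero-Diels-Alder reaction of a heterodiene with an alkene. No bond has to be broken outright; four others change order. The heterodiene is `[CH2:7]=[C:3](Cl)[CH:9]=[O:5]`, an unsaturated aldehyde whose chain runs C7, C3, C9, O5, with double bonds C7-C3 and C9-O5 joined through the single bond C3-C9. C7 is a methylene end, C3 bears the chlorine, and C9 is the aldehyde carbon with its one hydrogen. The alkene is `[CH:1]1=[CH:6]OCC1`, a five-membered cyclic enol ether. Its double bond C1-C6 lies in the ring: C6 is bonded to the ring oxygen, C1 to a ring methylene group, and each carries one hydrogen.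

C7-C1 forms between the methylene end of the heterodiene and the ring carbon that bears no oxygen. O5-C6 forms between the carbonyl oxygen and the ring carbon that is bonded to the ring oxygen. C7-C3 drops to a single bond, C9-O5 drops to a single bond and C1-C6 drops to a single bond, while C3-C9 rises to a double bond. At the saddle point the reacting atoms form a ring of six atoms, and the shape is exo. The product `Cl[C:3]1=[CH:9][O:5][C@H:6]2OCC[C@H:1]2[CH2:7]1` holds one new six-membered ring, fused to the five-membered ring along C1-C6. C6 now bears two oxygens, O5 and the ring oxygen, and the chlorine-bearing C3 is doubly bonded to C9, which bears O5.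

Electronic energies in the gas phase, barriers from the separated molecules; both levels on geometries from B3LYP-D3(BJ)/def2-SVP. This step's barrier is 9.9 kcal/mol at B3LYP-D3(BJ)/def2-SVP and 17.3 kcal/mol at ωB97M-V/def2-TZVP: it moves by +7.4 kcal/mol. Among the 153 steps of its class computed alike the median move is +7.1 kcal/mol; between +6.2 kcal/mol and +8.0 kcal/mol lie eight of ten: this step lies inside that span. A next step of this class computed alike: its barrier at B3LYP-D3(BJ)/def2-SVP plus the class's median, give or take 0.9 kcal/mol, is what to expect at ωB97M-V/def2-TZVP: it held in eight of ten or more of these steps. For this step too the sum came within the allowance: 17.0 kcal/mol, 0.3 kcal/mol from its barrier at ωB97M-V/def2-TZVP.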